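`C/[CH:1]=[CH:7]\N.[H]/N=[C:2](/C)[NH2:3]`

A methyl group sits on C1 and an amino group on C7, the two ends of the carbon-carbon double bond of the enamine, while C2 of the amidine bears a methyl group, an imine nitrogen and the amino nitrogen N3: `C/[CH:1]=[CH:7]\N.[H]/N=[C:2](/C)[NH2:3]>>[H]/N=[C:2](/C)[C@H:1](C)[CH:7](N)[NH2:3]`. Sorted by what happens to the bonds, this step stands with steps that start from two molecules, from a public data set, recomputed alike, in which likewise a carbon-carbon bond forms, a carbon-nitrogen bond forms, a carbon-nitrogen bond breaks and a carbon-carbon double bond becomes a single bond. The sorting looks at the changing bonds and at which of them share an atom, at nothing beyond in the molecules; the members hold up to 10 non-hydrogen atoms. Both molecules are neutral as drawn, and each of C1 and C7 carries one hydrogen besides its substituent. The imine nitrogen of the amidine carries one hydrogen and N3 carries two. Two bonds form: C2-C1 joins the amidine carbon to the methyl-bearing alkene carbon, and N3-C7 joins the amino nitrogen to the amino-bearing alkene carbon. C2-N3 breaks, and C7-C1 drops to a single bond. At the saddle point the reacting atoms C1, C2, N3 and C7 form a ring of four atoms. In the product C1 is a stereocentre bearing the methyl group, one hydrogen and the imine carbon C2 as new substituent, and C7 bears two amino groups, the one it started with and N3, beside its hydrogen. Electronic energies in the gas phase, barriers from the separated molecules; both levels on geometries from B3LYP-D3(BJ)/def2-SVP. 59.4 kcal/mol at B3LYP/def2-SVP, 51.9 kcal/mol at B3LYP-D3(BJ)/def2-SVP: this step's barrier moves by -7.5 kcal/mol between the two. That move has a median of -7.1 kcal/mol in its class (217 steps computed alike) and runs from -9.3 kcal/mol to -5.9 kcal/mol in eight of ten: this step lies inside that span. For a next step of this class computed alike, add the class's median to its barrier at B3LYP/def2-SVP and allow 2.2 kcal/mol either way for the barrier at B3LYP-D3(BJ)/def2-SVP: eight of ten or more of the counted steps lay inside. With nothing added this step's barriers at B3LYP/def2-SVP and at B3LYP-D3(BJ)/def2-SVP lie 7.5 kcal/mol apart; with the median added the sum reads 52.3 kcal/mol and misses by 0.4 kcal/mol: within the allowance. This step is one of the 217 steps counted.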